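In `[CH:2]#[N+:8][CH2-:5].CC[C:4]#[C:6]C(=O)OC>>CC[C:4]1=[C:6](C(=O)OC)[CH2:5][N:8]=[CH:2]1`, the bonds to be made are C2-C4 and C5-C6. As drawn, from left to right, this step is a 1,3-dipolar cycloaddition of a nitrile ylide to an alkyne. The ylide is an open chain of three heavy atoms, with N8 at its centre bearing a formal positive charge. Its C2 end carries one hydrogen and is tied to the nitrogen by a triple bond; its C5 end is a methylene end with a formal negative charge. The alkyne has its triple bond between C4 and C6, with an ethyl group on C4 and a methyl ester group on C6. Each new bond joins one end of the ylide to one end of that triple bond: C2 is bonded to the carbon with the ethyl group, and C5 to the carbon with the ester group. Nothing is drawn as broken outright. C4-C6, a triple bond in the alkyne, is drawn as a double bond in the product, and the carbon-nitrogen triple bond of the ylide is drawn as a double bond there as well. The product is one molecule, uncharged as drawn, built round a five-membered ring with one nitrogen atom in it. Of the five ring atoms, three come from the ylide and two from the alkyne. Energies, geometries and harmonic frequencies alike come from B3LYP-D3(BJ)/def2-SVP, gas phase; both reaction energies are taken between the separate, relaxed molecules of the two sides, the reactant side's energy being taken off the product side's; in this class two molecules become one. A correction of +6.2 kcal/mol leads from this step's reaction energy of -97.2 kcal/mol in electronic energy to -91.0 kcal/mol with zero-point energy. The correction is a change in zero-point energy, the energy that every vibration keeps even at absolute zero: where two molecules join, part of their translation and rotation turns into new vibrations, which add to the product side's zero-point energy. For the 22,029 computed steps of whatever class in which two molecules become one, the largest with 28 non-hydrogen atoms, the middle one of the corrections is +4.5 kcal/mol; four in five stay between +3.4 kcal/mol and +5.6 kcal/mol; without a class to go by, the estimate is the electronic reaction energy plus 4.5 kcal/mol, give or take 1.1 kcal/mol. That margin comes from the classes counted, most of them cycloadditions, and holds less often outside them. In this one class 296 steps are counted: median correction +5.7 kcal/mol, four fifths of them between +5.4 kcal/mol and +6.4 kcal/mol; this step's own correction lies inside that range. To estimate the reaction energy with zero-point energy of a further step of this class, add 5.7 kcal/mol to its electronic reaction energy and allow 0.7 kcal/mol, that range's farthest reach from its median; a margin here is on the correction alone, not on the reaction energy's own accuracy. On this step, by the count of molecules alone, -97.2 kcal/mol plus 4.5 kcal/mol gives -92.7 kcal/mol, 1.7 kcal/mol from the computed -91.0 kcal/mol: outside the count's margin of 1.1 kcal/mol. With the class's median instead, -97.2 kcal/mol plus 5.7 kcal/mol makes -91.5 kcal/mol, 0.5 kcal/mol away from the computed -91.0 kcal/mol, inside the class's margin of 0.7 kcal/mol; on this step the class's rule is the closer of the two.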